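A: When someone asks me for the barrier of a step, which number do I give them?

B: Let us take one real step and begin with its bonds, drawn here with atom labels: `CC(=O)c1ccc(/[N:1]=[C:4](\C)[N-:8][N+:5]#[C:7]C)cc1>>CC(=O)c1ccc(-[n:1]2[c:7](C)[n:5][n:8][c:4]2C)cc1`. C7-N1 is the new bond, and as drawn no bond breaks. The drawing rearranges around that new bond: C4-N1 drops to a single bond, N8-C4 rises to a double bond, and C7-N5 goes from triple in the reactant to double in the product. Walk along the open chain of the reactant. N1 is double-bonded to C4, C4 is joined to N8, N8 to N5, and N5 to C7. N8 carries a formal negative charge and N5 a formal positive one, and the product carries no formal charges. The product holds a five-membered ring. C4 and C7 each keep their methyl group, and N1 keeps its benzene ring with the acetyl group.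

As drawn, from left to right, this step is a ring closure of an N-imidoyl nitrile imine to a 4H-1,2,4-triazole.

Three questions are open now. How high does the saddle point stand above the reactant? How far does that height move from one level of theory to another? And where does the step lead?

One saddle point can carry several correct numbers, so a good answer starts by naming how its number is counted. Barriers are counted from the reactant at its lowest located minimum; unless something else is named they are given in electronic energy, in the gas phase, at ωB97M-V/def2-TZVP//B3LYP-D3(BJ)/def2-SVP. This ring closure has a barrier in electronic energy above the reactant at its lowest located minimum at ωB97M-V/def2-TZVP//B3LYP-D3(BJ)/def2-SVP in the gas phase that comes to 4.3 kcal/mol.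

Now keep the structures and change the level of theory. With the saddle point and the minima on both sides kept as optimised at B3LYP-D3(BJ)/def2-SVP, the barrier in electronic energy above the reactant at its lowest located minimum in the gas phase comes to 5.4 kcal/mol at B3LYP-D3(BJ)/def2-SVP, 5.7 kcal/mol at B3LYP/6-31G(d), 5.8 kcal/mol at M06-2X/6-311+G(d,p), 5.5 kcal/mol at ωB97X-D/def2-SVP and 4.3 kcal/mol at ωB97M-V/def2-TZVP.

Take the comparisons one at a time, each against the level that gave the geometries. Going from B3LYP-D3(BJ)/def2-SVP to B3LYP/6-31G(d)//B3LYP-D3(BJ)/def2-SVP, in electronic energy in the gas phase, moves the barrier, counted from the reactant at its lowest located minimum, by 0.3 kcal/mol, which counts as about the same. Likewise, going from B3LYP-D3(BJ)/def2-SVP to M06-2X/6-311+G(d,p)//B3LYP-D3(BJ)/def2-SVP, in electronic energy in the gas phase, moves the barrier, counted from the reactant at its lowest located minimum, by 0.5 kcal/mol, which counts as about the same. Lastly, going from B3LYP-D3(BJ)/def2-SVP to ωB97X-D/def2-SVP//B3LYP-D3(BJ)/def2-SVP, in electronic energy in the gas phase, moves the barrier, counted from the reactant at its lowest located minimum, by 0.1 kcal/mol, which counts as about the same.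

That leaves the destination of the step, the ring of the product. The step ends with a reaction energy of -56.8 kcal/mol in electronic energy between the minima at the two ends of the path at ωB97M-V/def2-TZVP//B3LYP-D3(BJ)/def2-SVP in the gas phase. The path shows a reaction energy of -49.3 kcal/mol in electronic energy between the minima at the two ends of the path at B3LYP-D3(BJ)/def2-SVP in the gas phase.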